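Which bonds have to be broken and which made in `COC(=O)O[C@@H]1C[C@@:1]2(C)[N:3]=[CH:2][C@@H:6]1[N:7]=[N:8]2>>COC(=O)O[C@@H]1C[C:1](C)=[N:3][CH:2]=[CH:6]1.[N:7]#[N:8]`, and how does the shift of this step stand within its class?

The step drawn here, read from left to right, is a retro-Diels-Alder loss of dinitrogen from the bicyclic adduct of an azine and an alkene.

C1-N8 and N7-C6 are the two bonds that break. The reactant, `COC(=O)O[C@@H]1C[C@@:1]2(C)[N:3]=[CH:2][C@@H:6]1[N:7]=[N:8]2`, is a bicycle whose bridgehead carbons, C1 and C6, are linked by three bridges of two atoms each. N8 and N7 form one bridge, joined by a double bond. N3 and C2 form the second, also joined by a double bond. The third is a methylene carbon bonded to a ring carbon that bears the methyl carbonate group. One product is `COC(=O)O[C@H]1[CH:6]=[CH:2][N:3]=[C:1](C)C1`, a six-membered ring of five carbons and one nitrogen. The other product is dinitrogen, `[N:7]#[N:8]`, made up of N7 and N8. Across the step, no bond forms between atoms that were unbonded in the reactant. On the product side, C1-N3 rises to a double bond, C2-N3 drops to a single bond, C6-C2 rises to a double bond, and N8-N7 rises to a triple bond. C1 carries the methyl group and the methylene carbon. C6 carries one hydrogen and the ring carbon with the methyl carbonate group, and C2 carries one hydrogen.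

The energies are electronic, in the gas phase; one set of geometries, optimised at B3LYP-D3(BJ)/def2-SVP, serves both levels; a reaction energy is the difference between the separate, relaxed molecules of the two sides. This step's reaction energy is -33.5 kcal/mol at B3LYP-D3(BJ)/def2-SVP and -39.6 kcal/mol at B3LYP-D3(BJ)/def2-TZVP, a shift of -6.1 kcal/mol. Among the 538 steps counted for this class, the median shift is -5.9 kcal/mol, with eight of ten between -6.4 kcal/mol and -5.3 kcal/mol; this step, one of those counted, lies inside that span. For a further step in this class, the estimate of the reaction energy at B3LYP-D3(BJ)/def2-TZVP is the value at B3LYP-D3(BJ)/def2-SVP less 5.9 kcal/mol, usually to within 0.6 kcal/mol, as far as that span reaches from the median; such a margin covers the move from one level to the other and says nothing of the error left at the second. For this step the rule yields -33.5 kcal/mol less 5.9 kcal/mol, that is -39.4 kcal/mol, against -39.6 kcal/mol at B3LYP-D3(BJ)/def2-TZVP; the two values lie 0.2 kcal/mol apart, inside the margin.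

How often such an estimate holds was counted on some computed cases of the class; for further cases it may hold less often.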